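`CO[C:5](=[S:2])[O:4][c:7]1ccc(-c2cc(F)cc(F)c2)cc1`

C7-S2 and C7-O4 are the bonds to be made and broken in `CO[C:5](=[S:2])[O:4][c:7]1ccc(-c2cc(F)cc(F)c2)cc1>>CO[C:5]([S:2][c:7]1ccc(-c2cc(F)cc(F)c2)cc1)=[O:4]`. As drawn, from left to right, this step is a 1,3 shift of an aryl group from oxygen to sulfur in O-aryl thiono compounds.

The reactant is a neutral thiono carbonate. Its central carbon, C5, carries three substituents: a methoxy group, the sulfur S2 through a double bond, and the oxygen O4 through a single bond. O4 links C5 to C7, a ring carbon of the aryl group. That aryl group is a biphenyl unit: two benzene rings joined by a single carbon-carbon bond. The ring that holds C7 bears the second ring at the position para to C7, and the second ring bears two fluorine atoms, each meta to the bond between the rings. C7 carries no hydrogen, and its two remaining neighbours are ring carbons. In the reactant, S2 has C5 as its one partner.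

The product is an isomer of the reactant and is likewise neutral. In it, C5 bears a methoxy group, a doubly bonded O4 and a singly bonded S2, and S2 is joined to C7. O4 now has C5 as its one partner. C7-S2 is the new bond, and C7-O4 is lost. O4-C5 rises to a double bond, and C5-S2 drops to a single bond.

Electronic energies in the gas phase are used throughout; a reaction energy is the difference between the reactant and the product, each at its lowest located minimum; the two levels differ in how the energy is computed, not in the structures: the geometries are those of B3LYP-D3(BJ)/def2-SVP. At B3LYP-D3(BJ)/def2-SVP this step's reaction energy is -15.6 kcal/mol; at ωB97M-V/def2-TZVP it is -17.7 kcal/mol: a shift of -2.1 kcal/mol. Within the class, over 253 counted steps, the same change of level shifts the reaction energy by -1.4 kcal/mol in the median, by -1.9 kcal/mol to -1.0 kcal/mol in eight of ten; this step is among those counted and lies under that span. On a further step of the class, its reaction energy at B3LYP-D3(BJ)/def2-SVP less 1.4 kcal/mol stands for the one at ωB97M-V/def2-TZVP, with a margin of 0.5 kcal/mol, that span's farthest reach from its median; it is the shift's spread that the margin measures: how near either level comes to the true value is another matter. For this step the rule yields -15.6 kcal/mol less 1.4 kcal/mol, that is -17.0 kcal/mol; the value computed at ωB97M-V/def2-TZVP is -17.7 kcal/mol, 0.7 kcal/mol away, outside the margin; the rule aside, 2.1 kcal/mol separates the value at B3LYP-D3(BJ)/def2-SVP from the value at ωB97M-V/def2-TZVP.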